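`C1CC(CCN1[C:7]([C:3]([NH:4][c:5]1ccc2c(c1)nc(O)[nH]2)=[O:2])=[O:1])Oc1ccc(cc1)Cl`

Three ring systems sit on this molecule: a benzimidazole bearing a hydroxy group, a piperidine, and a chlorophenyl ring. The chlorophenyl ring joins the piperidine through an ether oxygen, and the piperidine nitrogen is bonded to C7. From C7 the chain runs to C3 and then to N4, which carries H4 and reaches the benzimidazole through C5. `C1CC(CCN1[C:7]([C:3]([NH:4][c:5]1ccc2c(c1)nc(O)[nH]2)=[O:2])=[O:1])Oc1ccc(cc1)Cl` What moves here? The motion is a rotation around the bond from carbon to nitrogen of an N-aryl amide. Read the axis as C3-N4, with O2 on C3 and O1 on C7. What changes across it? C5 and H4 trade places: C5 is on the side of O2 before the turn, H4 after the turn. The source of both energies and geometries is a neural network potential, OrbMol v2.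

The forecaster saw the drawing, the type of step and a note on the start, and no number. It read the start as the usual secondary amide, with the aryl ring conjugated to N4 and H4 reaching toward O1 across anti carbonyls. After the turn, it reasoned, the bulky aryl ring would face C7 and its piperidine amide, which would force the ring out of plane, lose that contact and leave the carbonyl dipoles worse arranged. It judged the end to lie above the start by somewhat more than in a simple anilide, with twisting of the oxalyl unit offering some relief. For the barrier it weighed opposing demands on the nitrogen lone pair: the aryl group competed for it, while the electron-poor neighbouring carbonyl made C3 more demanding. It decided that these roughly offset each other, leaving a barrier a little below that of an ordinary secondary amide. It also pictured N4 pyramidalizing at the saddle and the axis stretching almost to a single bond.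

Gas-phase electronic energy is meant, counted from the starting minimum. The turn climbs to a saddle point 22.5 kcal/mol above the start. The path began from a single starting conformer. Counted from the start, the final form is 4.3 kcal/mol higher. The path also carries a return barrier of 18.2 kcal/mol. How did the forecast fare? The forecast of 17.0 kcal/mol for the barrier lay 5.5 kcal/mol too low. For the end minus the start the guess stood at 5.5 kcal/mol, 1.2 kcal/mol too high.

What happens at the axis? C3-N4 passes from 1.34 Å through 1.44 Å at the transition state to 1.36 Å. The guess of 1.43 Å for the axis at the transition state came out 0.01 Å too short. At the saddle point the angle sum at N4 comes to about 335°; it is 360° before the turn and 359° after the turn. Just one of the two paths over the top was computed. How do the flanking atoms travel? At the saddle point the torsion O2-C3-N4-H4 comes to 66°; it is about -175° before the turn and about 0° after the turn. The torsion O2-C3-N4-C5 goes from about 0° through -59° in the transition structure to about 170°. At the transition state C5 and H4 straddle the carbonyl plane and lean toward O2. Which contact opens? At the saddle point the contact H4···O1 measures 3.8 Å; it is 2.0 Å before the turn and 4.1 Å after the turn. What else moves? A turn about N4-C5 comes with the motion, and a turn about C3-C7 comes with the motion. The twist about C3-C7 (zero when flat) is about 10° before the turn, about 70° at the transition state and about 90° after the turn. At the saddle point C3-C7 measures 1.53 Å; it is 1.56 Å before the turn and 1.53 Å after the turn. At the saddle point C3-O2 reads 1.20 Å; it is 1.22 Å before the turn and 1.22 Å after the turn. OrbMol v2 imitates ωB97M-V/def2-TZVPD.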